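Let us start with what is on the board. In `CC(C)/[CH:7]=[S+:8]/[O-:9]`, C7 carries an isopropyl group and a hydrogen and is joined by a double bond to S8, and S8 in turn carries O9, with a formal plus charge on S8 and a formal minus charge on O9. In `CCO[C:5](C)=[CH2:3]`, C5 carries an ethoxy group and a methyl group and is joined by a double bond to C3, a methylene end. The three atoms C7, S8 and O9 and the two atoms C5 and C3 can close a ring of five atoms. Two bonds form, one from C7 and one from O9. C7-S8 drops to a single bond, and so does C5-C3.

There are two ways to pair the ends. In one, C7 bonds to C5 and O9 to C3: the substituted carbon lands at carbon, and we write `CC(C)/[CH:7]=[S+:8]/[O-:9].CCO[C:5](C)=[CH2:3]>>CCO[C@@:5]1(C)[C@H:7](C(C)C)[S:8][O:9][CH2:3]1`. In the other, C7 bonds to C3 and O9 to C5: the substituted carbon lands at oxygen, as in `CC(C)/[CH:7]=[S+:8]/[O-:9].CCO[C:5](C)=[CH2:3]>>CCO[C@:5]1(C)[O:9][S:8][C@@H:7](C(C)C)[CH2:3]1`. Each pairing then comes under two names, endo and exo, with the same bonds changing under either name. Endo and exo go by the alkene's methyl group here, and not by its ether group. We now have four paths from the same two molecules, with the products `CCO[C@]1(C)COS[C@H]1C(C)C` and `CCO[C@@]1(C)COS[C@H]1C(C)C` for the pairing at carbon, and `CCO[C@@]1(C)C[C@H](C(C)C)SO1` and `CCO[C@]1(C)C[C@H](C(C)C)SO1` for the pairing at oxygen.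

How high is the barrier on each of them? Does the pairing of ends or the name carry the gap between them? Before we write any height down, we fix how we count: unless something else is named, an energy here is an electronic energy at ωB97M-V/def2-TZVP on geometries from B3LYP-D3(BJ)/def2-SVP in the gas phase, and a barrier is counted from the separated molecules. We also want to follow the new bonds. By bond order is meant the Wiberg bond order in the IAO basis, at B3LYP-D3(BJ)/def2-SVP. How far has each new bond come at each transition state?

Start with the endo substituted carbon at carbon path. C7 meets C5, the carbon with the ethoxy and methyl groups, and O9 meets the methylene end C3. C7-C5 stands at 41% of its change in bond order at the transition state of the endo substituted carbon at carbon path, and O9-C3 stands at 41% of its change in bond order. The calculation finds a barrier on the endo substituted carbon at carbon path of 29.5 kcal/mol in electronic energy above the separated molecules at ωB97M-V/def2-TZVP//B3LYP-D3(BJ)/def2-SVP in the gas phase.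

Next comes the endo substituted carbon at oxygen path. Here C7 meets the methylene end C3, and O9 meets the carbon with the ethoxy and methyl groups. C7-C3 stands at 40% of its change in bond order at the transition state of the endo substituted carbon at oxygen path, and O9-C5 stands at 15% of its change in bond order. For this saddle point the calculation has a barrier on the endo substituted carbon at oxygen path of 16.6 kcal/mol in electronic energy above the separated molecules at ωB97M-V/def2-TZVP//B3LYP-D3(BJ)/def2-SVP in the gas phase.

The exo substituted carbon at oxygen path has the same two new bonds under the other name. C7-C3 stands at 44% of its change in bond order at the transition state of the exo substituted carbon at oxygen path, and O9-C5 stands at 16% of its change in bond order. Computed, this path shows a barrier on the exo substituted carbon at oxygen path of 15.0 kcal/mol in electronic energy above the separated molecules at ωB97M-V/def2-TZVP//B3LYP-D3(BJ)/def2-SVP in the gas phase.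

That leaves the exo substituted carbon at carbon path, with C7-C5 and O9-C3 as its new bonds. C7-C5 stands at 39% of its change in bond order at the transition state of the exo substituted carbon at carbon path, and O9-C3 stands at 39% of its change in bond order. In the calculation this path comes to a barrier on the exo substituted carbon at carbon path of 30.5 kcal/mol in electronic energy above the separated molecules at ωB97M-V/def2-TZVP//B3LYP-D3(BJ)/def2-SVP in the gas phase.

Now we can set the four heights side by side. Under the name endo, the barrier in electronic energy above the separated molecules at ωB97M-V/def2-TZVP//B3LYP-D3(BJ)/def2-SVP in the gas phase on the endo substituted carbon at carbon path, 29.5 kcal/mol, is higher than that on the endo substituted carbon at oxygen path, 16.6 kcal/mol. Under the name exo, the barrier in electronic energy above the separated molecules at ωB97M-V/def2-TZVP//B3LYP-D3(BJ)/def2-SVP in the gas phase on the exo substituted carbon at oxygen path, 15.0 kcal/mol, is lower than that on the exo substituted carbon at carbon path, 30.5 kcal/mol. For the two paths with the substituted carbon at oxygen, going from the endo substituted carbon at oxygen path to the exo substituted carbon at oxygen path lowers the barrier in electronic energy above the separated molecules at ωB97M-V/def2-TZVP//B3LYP-D3(BJ)/def2-SVP in the gas phase by 1.6 kcal/mol, from 16.6 kcal/mol to 15.0 kcal/mol. The exo substituted carbon at oxygen path is favoured over the endo substituted carbon at oxygen path, of the paths computed. The lowest barrier in electronic energy above the separated molecules at ωB97M-V/def2-TZVP//B3LYP-D3(BJ)/def2-SVP in the gas phase in the series is 15.0 kcal/mol, on the exo substituted carbon at oxygen path. The four paths show a range of 15.5 kcal/mol between the lowest and the highest value of the barrier in electronic energy above the separated molecules at ωB97M-V/def2-TZVP//B3LYP-D3(BJ)/def2-SVP in the gas phase in the series.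

What sets these transition states apart? How even are the two new bonds at each of them? In rising order of the synchronicity at the transition state: the endo substituted carbon at oxygen path, 0.54, and the exo substituted carbon at oxygen path, 0.54, about the same; the endo substituted carbon at carbon path, 1.00, and the exo substituted carbon at carbon path, 1.00, about the same. On the paths at oxygen, C7-C3 is further along than O9-C5 at the transition state of the endo substituted carbon at oxygen path, and C7-C3 is further along than O9-C5 at the transition state of the exo substituted carbon at oxygen path. On the paths at carbon, C7-C5 and O9-C3 are about equally far along at the transition state of the endo substituted carbon at carbon path, and C7-C5 and O9-C3 are about equally far along at the transition state of the exo substituted carbon at carbon path.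

And where does each transition state stand along its path? The transition state of the endo substituted carbon at carbon path is central, and the transition state of the exo substituted carbon at carbon path is early. The transition state of the endo substituted carbon at oxygen path is early, and the transition state of the exo substituted carbon at oxygen path is early.

Now the reaction energies, between the two sides of each path. In rising order of the reaction energy in electronic energy between the separate, relaxed molecules of the two sides at ωB97M-V/def2-TZVP//B3LYP-D3(BJ)/def2-SVP in the gas phase: the endo substituted carbon at oxygen path, -40.1 kcal/mol, and the exo substituted carbon at oxygen path, -39.3 kcal/mol, about the same; the exo substituted carbon at carbon path, -27.1 kcal/mol; the endo substituted carbon at carbon path, -25.8 kcal/mol. Does the reaction energy go along with the barrier here? Among the four paths, in every pair that differs in both, the lower barrier in electronic energy above the separated molecules at ωB97M-V/def2-TZVP//B3LYP-D3(BJ)/def2-SVP in the gas phase goes with the lower reaction energy between the separate, relaxed molecules of the two sides; in one further pair the barrier differs though the reaction energy does not.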